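In `CO[B:8](OC)[CH2:5][C:2]#[CH:6].CCC[CH:4]=[O:7]>>CCC[C@H:4]([CH:6]=[C:2]=[CH2:5])[O:7][B:8](OC)OC`, two bonds have to be made, C6-C4 and B8-O7, and one has to be broken, C5-B8. As drawn, from left to right, this step is a propargylboration of an aldehyde, in which the far end of the triple bond takes the carbonyl carbon over a ring of six. The left side holds two molecules. The first, `[CH:6]#[C:2][CH2:5][B:8](OC)OC`, is a boronic ester: B8 carries two methoxy groups and the methylene carbon C5, and C5 stands on C2 of a terminal alkyne, whose far carbon C6 bears one hydrogen. The second, `CCC[CH:4]=[O:7]`, is butanal: its carbonyl carbon C4 bears one hydrogen and a propyl chain and is double-bonded to O7. The right side holds one molecule, `[CH2:5]=[C:2]=[CH:6][C@@H:4](CCC)[O:7][B:8](OC)OC`, a borate ester with three oxygens on B8, two of them from methoxy groups and the third O7. O7 stands on C4, which now carries the hydrogen, the propyl chain and C6, and is drawn as a stereocentre of one configuration. C6, with its hydrogen, is an end of an allene of three carbons, with C2 at the centre and the methylene carbon C5 at the other end. C2-C5 rises to a double bond, the triple bond C6-C2 becomes a double bond, and O7-C4 drops to a single bond. By reaction energy is meant the difference between the separate, relaxed molecules of the two sides; the comparison is of electronic energies in the gas phase; one set of geometries, optimised at B3LYP-D3(BJ)/def2-SVP, serves both levels. From B3LYP-D3(BJ)/def2-SVP to B3LYP-D3(BJ)/def2-TZVP this step's reaction energy goes from -47.5 kcal/mol to -42.4 kcal/mol, a shift of +5.1 kcal/mol. Among the 34 steps counted for this class, the shift has a median of +5.3 kcal/mol, eight of ten from +4.8 kcal/mol to +6.3 kcal/mol; among those counted, this step lies inside that span. For a further step of this class, add 5.3 kcal/mol to the value at B3LYP-D3(BJ)/def2-SVP, and the result estimates its reaction energy at B3LYP-D3(BJ)/def2-TZVP; the margin is 1.0 kcal/mol, that span's farthest reach from its median; the margin is on the shift between the two levels alone, not on how accurate either level is. Worked on this step, -47.5 kcal/mol plus 5.3 kcal/mol makes -42.2 kcal/mol, against -42.4 kcal/mol at B3LYP-D3(BJ)/def2-TZVP, a gap of 0.2 kcal/mol, inside the margin.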